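A: Here is the copper hydride alkene complex and its step: `[CuH:5]<-1<-2(<-[CH:2]([C@@H]3Cc4c(c(N(c5ccc(OC)cc5)C)nc(N)n4)C3)=[CH2:1]1)<-[P:3](C)(CCC[P]2(C)C)C>>[Cu:5]<-1(<-[P:3](CCC[P]1(C)C)(C)C)[C@@H:2]([C@@H]1Cc2c(C1)c(nc(N)n2)N(c1ccc(cc1)OC)C)[CH3:1]`. By the drawing, C1-H5 forms while Cu5-H5 and Cu5-C1 break.

B: What happens here is the shift of a hydride from copper to the end carbon of a bound alkene. Before we read the metal, take the notation: arrows in the drawing mark ligand atoms that lend electrons to the metal, and neighbouring carbons with arrows are held side-on as one unit.

A: What sits on Cu5 in that drawing?

B: H5 is bonded to it, and the alkene C1-C2 holds it side-on. At the start Cu5 carries bis(dimethylphosphino)propane, with P3 as one of its phosphorus atoms. C2 carries a five-membered carbon ring, fused to a six-membered ring with two nitrogens. That second ring bears an amino group and a tertiary amine with methyl and methoxyphenyl groups. After the step, C1 is a methyl group, and C2 is an alkyl carbon bonded to Cu5.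

A: Which end of the alkene takes the copper, then?

B: The drawing set the direction of addition, the calculation did not find it, and the direction with Cu5 on C1 is not part of this account.

A: Was the amino group or the aromatic ring given a turn?

B: No other reactive group of the molecule was tried.

A: And the spin state of the copper complex?

B: The complex was computed as a singlet at all three points. Behind coordinates and energies stands the neural network potential OrbMol v2; OrbMol v2 was fitted to ωB97M-V/def2-TZVPD, and a small network taught at this level on like steps corrected geometries and energies alike.

A: Then walk me through the shape. What does the hydride do?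

B: Cu5-H5 is 1.61 Å both in the starting form and at the top of the barrier. In the starting form Cu5-C1 is 2.15 Å, at the top of the barrier 2.10 Å, in the final form 2.96 Å. At the top of the barrier C1-H5 is 1.66 Å, in the final form 1.09 Å.

A: And the alkene carbons?

B: At the top of the barrier C2-C1 is 1.43 Å; it is 1.36 Å in the starting form and 1.53 Å in the final form. In the final form Cu5-C2 stands at 2.01 Å.

A: Does the phosphine stay on the metal?

B: Cu5-P3 is 2.29 Å both at the top of the barrier and in the final form.

A: What about the energies?

B: Barriers are counted from the first minimum, as gas-phase electronic energy. The path crosses a saddle point 11.1 kcal/mol above the start.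

A: How many conformers does that cover?

B: One starting conformer lies behind the barrier. Counted from the start, the final form is 20.9 kcal/mol lower, which leaves 32.0 kcal/mol for the reverse step.

A: Is zero-point energy in those figures?

B: Zero-point energy is not part of the electronic energies, while a hydrogen moves in this step.

A: And the rest of the cycle?

B: The earlier and later steps of the cycle were left out.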